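The bonds we have to make and break are in `CC[S+:3]([CH2:4][CH3:7])[CH-:6]c1cccc(Cl)c1>>[CH2:7]=[CH2:4].CC[S:3][CH2:6]c1cccc(Cl)c1`: H7-C6 forms, H7-C7 breaks and C4-S3 breaks.

Let us read the left side slowly. S3 carries the formal positive charge and holds three carbons: C4, C6 and the methylene carbon of an ethyl group that the drawing leaves untouched. C6 carries the formal negative charge, one hydrogen and an aryl ring with a chlorine in the meta position. C4 and C7 make up the second ethyl group, and H7 is bonded to its methyl end, C7. C7-C4 rises to a double bond, and these two carbons leave as the alkene. On the right side S3 and C6 are both neutral, C6 bears the former H7, and S3 keeps C6 and the other ethyl group as a sulfide.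

As drawn, from left to right, this step is an alpha',beta elimination of a free sulfonium ylide over five centres, the ylide carbon taking the beta hydrogen, giving an alkene and a sulfide.

We take the saddle point and the minima on both sides as optimised at B3LYP-D3(BJ)/def2-SVP, and every other level on our board is a single point on those structures. Two questions stand open. How high is the barrier at each level? And how far apart do the levels put it?

Unless something else is named, an energy here is an electronic energy at B3LYP-D3(BJ)/def2-SVP in the gas phase and a barrier is counted from the reactant at its lowest located minimum.

We begin with what each change of level does. We keep the basis set and swap the functional. From B3LYP-D3(BJ)/def2-SVP to PBE0-D3(BJ)/def2-SVP//B3LYP-D3(BJ)/def2-SVP the barrier, counted from the reactant at its lowest located minimum, rises by 2.3 kcal/mol; both barriers are in electronic energy in the gas phase. Now we swap both the functional and the basis set. From B3LYP-D3(BJ)/def2-SVP to ωB97M-V/def2-TZVP//B3LYP-D3(BJ)/def2-SVP the barrier, counted from the reactant at its lowest located minimum, rises by 9.4 kcal/mol; both barriers are in electronic energy in the gas phase. We keep that basis set and swap the functional once more. From B3LYP-D3(BJ)/def2-SVP to ωB97X-D/def2-TZVP//B3LYP-D3(BJ)/def2-SVP the barrier, counted from the reactant at its lowest located minimum, rises by 9.1 kcal/mol; both barriers are in electronic energy in the gas phase.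

With the shifts on the board, we write the barriers themselves in the same order, beginning with the level of the geometry. The calculation gives a 13.1 kcal/mol barrier at B3LYP-D3(BJ)/def2-SVP in the gas phase, in electronic energy, above the reactant at its lowest located minimum. Beside it stands a 15.4 kcal/mol barrier at PBE0-D3(BJ)/def2-SVP//B3LYP-D3(BJ)/def2-SVP in the gas phase, in electronic energy, above the reactant at its lowest located minimum. Then we write a 22.5 kcal/mol barrier at ωB97M-V/def2-TZVP//B3LYP-D3(BJ)/def2-SVP in the gas phase, in electronic energy, above the reactant at its lowest located minimum. Our last entry on this line is a 22.2 kcal/mol barrier at ωB97X-D/def2-TZVP//B3LYP-D3(BJ)/def2-SVP in the gas phase, in electronic energy, above the reactant at its lowest located minimum.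

One question remains: what is the overall energy change in going from the ylide to the alkene and the sulfide, level by level, in that same order? We start this line with a -20.0 kcal/mol reaction energy at B3LYP-D3(BJ)/def2-SVP in the gas phase, in electronic energy, between the separate, relaxed molecules of the two sides. Alongside it goes a -14.9 kcal/mol reaction energy at PBE0-D3(BJ)/def2-SVP//B3LYP-D3(BJ)/def2-SVP in the gas phase, in electronic energy, between the separate, relaxed molecules of the two sides. Then comes a -20.2 kcal/mol reaction energy at ωB97M-V/def2-TZVP//B3LYP-D3(BJ)/def2-SVP in the gas phase, in electronic energy, between the separate, relaxed molecules of the two sides. The line closes with a -19.5 kcal/mol reaction energy at ωB97X-D/def2-TZVP//B3LYP-D3(BJ)/def2-SVP in the gas phase, in electronic energy, between the separate, relaxed molecules of the two sides.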